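`C[C@@H:4]1C[O:2][C:1](=O)[NH:3]1`

I start with the ring in which the bonds change. At the saddle point the reacting atoms C1, O2, C4 and N3 form a ring of four atoms. I read the step from the drawn structures. The reactant is `C[C@@H:4]1C[O:2][C:1](=O)[NH:3]1`. It is a five-membered ring. O2 is joined to C1, C1 to N3, N3 to C4. C4 carries the methyl group. A methylene carbon links C4 back to O2.

Now the products. One is `C[C@@H:4]1C[O:2]1`, a three-membered ring. The other is `O=[C:1]=[NH:3]`. I go through the bonds one by one. C4-O2 forms. That closes the small ring on the methylene carbon. C4-N3 breaks. C1-O2 breaks. With these two gone, C1 and N3 leave as one fragment, along with the oxygen already double-bonded to C1. N3-C1 rises to a double bond. I commit to that list: one new bond, two broken bonds, one bond of changed order.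

The saddle point and the minima on both sides were optimised at B3LYP-D3(BJ)/def2-SVP. All other levels are single points on these structures. Before any energy I fix the convention: barriers are counted from the minimum at the reactant end of the path; unless something else is named they are given in electronic energy, in the gas phase, at B3LYP-D3(BJ)/def2-SVP.

What is open? How high is the barrier for this four-atom exchange? What does each other level do to it?

I take the shifts ahead of the barriers. I begin with the level that shares the basis set of the geometry: in electronic energy in the gas phase, the change from B3LYP-D3(BJ)/def2-SVP to B3LYP/def2-SVP//B3LYP-D3(BJ)/def2-SVP moves the barrier, counted from the minimum at the reactant end of the path, by 0.3 kcal/mol, which counts as about the same. Next the two levels with the other basis set. For one of them, in electronic energy in the gas phase, the change from B3LYP-D3(BJ)/def2-SVP to M06-2X/def2-TZVP//B3LYP-D3(BJ)/def2-SVP raises the barrier, counted from the minimum at the reactant end of the path, by 3.2 kcal/mol. For the remaining level, in electronic energy in the gas phase, the change from B3LYP-D3(BJ)/def2-SVP to ωB97M-V/def2-TZVP//B3LYP-D3(BJ)/def2-SVP raises the barrier, counted from the minimum at the reactant end of the path, by 1.2 kcal/mol.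

Now the barriers themselves, in the same order. The geometry's own level gives a 94.6 kcal/mol barrier in electronic energy above the minimum at the reactant end of the path at B3LYP-D3(BJ)/def2-SVP in the gas phase. Then I find a 94.3 kcal/mol barrier in electronic energy above the minimum at the reactant end of the path at B3LYP/def2-SVP//B3LYP-D3(BJ)/def2-SVP in the gas phase. After that comes a 97.8 kcal/mol barrier in electronic energy above the minimum at the reactant end of the path at M06-2X/def2-TZVP//B3LYP-D3(BJ)/def2-SVP in the gas phase. The calculation closes the row with a 95.7 kcal/mol barrier in electronic energy above the minimum at the reactant end of the path at ωB97M-V/def2-TZVP//B3LYP-D3(BJ)/def2-SVP in the gas phase.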